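`[Au+:2]<-1(<-[P:3](C(C)(C)C)(c2c(-c3ccccc3)cccc2)C(C)(C)C)<-[C:4](C)#[C:5]1c1c([NH2:1])cc(cc1)/C=C/c1ccc2C(CCC(C)(c2c1)C)(C)C`

On both sides of the step, P3 stays on Au2, N1 keeps both its hydrogens, and the arene that carries N1 stays linked through its alkene to the fused ring system with its methyl groups. The step is drawn as `[Au+:2]<-1(<-[P:3](C(C)(C)C)(c2c(-c3ccccc3)cccc2)C(C)(C)C)<-[C:4](C)#[C:5]1c1c([NH2:1])cc(cc1)/C=C/c1ccc2C(CCC(C)(c2c1)C)(C)C>>[Au:2](<-[P:3](c1c(cccc1)-c1ccccc1)(C(C)(C)C)C(C)(C)C)[C:5]1=[C:4](C)[NH2+:1]c2cc(ccc21)/C=C/c1cc2c(cc1)C(C)(C)CCC2(C)C`. The step is the attack of an ortho heteroatom on an aryl alkyne bound to gold. At the start, Au2 holds P3 and sits side-on over the alkyne C4 and C5; C4 carries a methyl group, C5 carries the arene, and N1 stands on the ring carbon next to the one bearing C5. The ligands on Au2 at the start include a biphenylyl di-tert-butylphosphine. Both energies and geometries were computed with OrbMol v2 (a neural network potential). By the drawing, C4-N1 forms while Au2-C4 breaks. The new ring contains N1, C4, C5 and the arene carbons bearing N1 and C5, and Au2 ends as a vinyl gold on C5, with the formal plus sign drawn on N1 instead of Au2. The system is a cation with one charge, taken without a counterion. The drawing gives connections alone and leaves several questions open. How far apart are N1 and C4 in the transition structure, and how far has Au2 left C4 by then? Does the metal already sit on C5 alone, and what happens to the alkyne unit? Does the axis through Au2 hold? How much energy does the step cost, and does it run downhill? C4-N1 runs from 2.28 Å at the transition state to 1.52 Å after the step. Before the step Au2-C4 is 2.28 Å, at the saddle point 2.74 Å, after the step 3.06 Å. Au2-C5 comes to 2.10 Å in the transition state, against 2.30 Å before the step and 2.06 Å after the step. C5-C4 moves from 1.23 Å before the step to 1.26 Å in the transition state and to 1.33 Å after the step. The angle Au2-C5-C4 reads 107° at the saddle, against 74° before the step and 127° after the step. The angle P3-Au2-C5 goes from 174° at the saddle point to 177° after the step. Before the step Au2-P3 is 2.32 Å, at the saddle point 2.32 Å, after the step 2.33 Å. OrbMol v2 approximates ωB97M-V/def2-TZVPD; a small network trained at this level on like steps corrected the electronic energies. Zero-point energy is left out of the electronic energies. Barriers are counted from the first minimum, as gas-phase electronic energy. The profile begins with a climb of 15.4 kcal/mol to the saddle point. A single initial conformer lies behind the barrier. The step ends 4.2 kcal/mol below its start, which leaves 19.6 kcal/mol for the reverse step. The earlier and later steps of the cycle were not computed.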